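Start with the drawing and read off what sits on the reacting atoms: `C[C@@H:5]1[CH:1]=[C:7](C2CCC2)[CH2:4][C:6](=O)[O:9]1>>C/[CH:5]=[CH:1]\[C:7](C1CCC1)=[CH2:4].O=[C:6]=[O:9]`. You have a six-membered ring made of C5, C1, C7, C4, C6 and O9. C5 carries a methyl group and is bonded to the ring oxygen O9. C7 carries a cyclobutyl group and stands in a double bond to C1. C4 is a methylene group between C7 and the carbonyl carbon C6, and C6 is bonded to O9 as well as to its carbonyl oxygen.

What must happen to reach the right-hand side? C4-C6 breaks and C5-O9 breaks, so C6 leaves with both its oxygens as carbon dioxide. In that fragment O9-C6 rises to a double bond. Now look at the four carbons that remain. C4-C7 rises to a double bond, C1-C5 rises to a double bond, and C7-C1 drops to a single bond. You end up with a chain of C5, C1, C7 and C4, with the methyl group still on C5 and the cyclobutyl group still on C7.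

The step drawn here, read from left to right, is a retro-hetero-Diels-Alder loss of carbon dioxide from a 3,6-dihydro-2-pyranone to a diene.

What would you expect from the structures alone? The forecaster reasoned that six electrons would move in a cycle, so the path should pass through one transition state in one stage. The forecaster thought that the two breaking bonds would not be equivalent. The methyl group on C5 should stabilize positive character at C5 as C5-O9 stretched. O9 should be able to take up negative character. The forecaster judged that C4-C6 would have no such push. It concluded that C5-O9 would lengthen first and that C4-C6 would break later. The forecaster assumed that the products would lie above the reactant in electronic energy. It inferred that the transition state would be central. The forecaster guessed a figure for the barrier from the same reasoning.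

Now follow the path, and take in two conventions before the first number. Barriers are counted from the minimum at the reactant end of the path; unless something else is named they are given in electronic energy, in the gas phase, at B3LYP-D3(BJ)/def2-SVP. Also, the bond orders are of Wiberg's kind, in the IAO basis.

Which bonds do you watch on the way up? Watch the two that break, C4-C6 and C5-O9. On the climb, at 25% of the stretch of the path in which the bonds change the electronic energy at B3LYP-D3(BJ)/def2-SVP in the gas phase is 29.0 kcal/mol above the minimum at the reactant end of the path, with C4-C6 at 1.56 Å (bond order 0.90), C5-O9 at 1.94 Å (0.61).

Next, ask about the top of the path. How high is it? The saddle point carries a barrier in electronic energy above the minimum at the reactant end of the path at B3LYP-D3(BJ)/def2-SVP in the gas phase that comes to 40.2 kcal/mol. Beside it stands a barrier in electronic energy above the minimum at the reactant end of the path at ωB97M-V/def2-TZVP//B3LYP-D3(BJ)/def2-SVP in the gas phase that comes to 46.6 kcal/mol. The blind forecast of 40.0 kcal/mol for the barrier in electronic energy above the minimum at the reactant end of the path at B3LYP-D3(BJ)/def2-SVP in the gas phase was 0.2 kcal/mol too low, which counts as a hit.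

Where along the stretch does that top lie? The transition state lies at 54% of the stretch of the path in which the bonds change. And what do the two breaking bonds look like at that spot? At 54% of the stretch of the path in which the bonds change the electronic energy at B3LYP-D3(BJ)/def2-SVP in the gas phase is 40.2 kcal/mol above the minimum at the reactant end of the path, with C4-C6 at 1.73 Å (bond order 0.65), C5-O9 at 2.30 Å (0.22). On its place along the path, the blind forecast that the transition state would be central holds: judged by how far the bond changes have come, the transition state is central.

Do C4-C6 and C5-O9 change together, or one after the other? C5-O9 is half changed at 38% of the stretch of the path in which the bonds change, while C4-C6 is half changed at 65% of that stretch. The sequence: the blind forecast that C5-O9 would change before C4-C6 along the path holds: along the path C4-C6 lags behind C5-O9.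

And what form does the profile take as a whole? The forecast that the path would run in one stage holds: the path has a single stage.

One more place to look. Go on to the outer edge of the stretch and read the same two distances again. At 100% of the stretch of the path in which the bonds change the electronic energy at B3LYP-D3(BJ)/def2-SVP in the gas phase is 19.4 kcal/mol above the minimum at the reactant end of the path, with C4-C6 at 2.35 Å (bond order 0.09), C5-O9 at 2.63 Å (0.01). The point at 100% of that stretch is not the path's end: its energy stands 17.6 kcal/mol above the minimum at the product end of the path. The calculation gives a 1.8 kcal/mol reaction energy in electronic energy between the minima at the two ends of the path at B3LYP-D3(BJ)/def2-SVP in the gas phase.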